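On seeing the structures, the forecaster thought of a fragmentation in which the ketone carbon would give up both carbon neighbours while a hydrogen is handed to the amide carbon. The drawn reaction is `C[CH2:7][CH2:1][C:5](=[O:9])[C:4](N)=O>>[O+:9]#[C-:5].C[CH:7]=[CH2:1].N[CH:4]=O`. The reactant `C[CH2:7][CH2:1][C:5](=[O:9])[C:4](N)=O` holds a propyl chain on a ketone carbon, C5, and C5 is bonded in turn to the amide carbon C4. On the product side stand three molecules: `[C-:5]#[O+:9]`, `[CH2:1]=[CH:7]C` and `N[CH:4]=O`. Reading the two sides against each other, C4-H7 forms, while C4-C5 breaks, C7-H7 breaks and C1-C5 breaks. C1-C7 rises to a double bond in the alkene. The reacting atoms H7, C7, C1, C5 and C4 form a ring of five atoms at the transition state.

The forecaster reasoned that three sigma bonds are given up for a single new one. It reasoned that the compensating pi bonds of the alkene and of carbon monoxide would be only partly developed at the saddle point. The forecaster judged that the substituents would offer only slight help. The methyl group on C7 was expected to steady the developing alkene a little, and the amino group on C4 was expected to make that carbon somewhat reluctant to accept the hydrogen. The forecaster held that the two adjacent carbonyl groups would weaken C4-C5 slightly, and it thought that no strongly polar driving force was at hand. A high barrier was therefore expected.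

For the geometry, the forecaster argued that carbon monoxide would be released only once the hydrogen has arrived, so that C4-C5 should be stretched but still held. The hydrogen was expected to sit between its two carbons, somewhat closer to C4, because the forecaster thought the bond breaking would be advanced. With the breaking developed and the products still unformed, the forecaster concluded that the transition state should be central.

What the calculation shows can be said only within stated conventions. On the meaning of the bonding measures, charges are IAO charges and bond orders are Wiberg bond orders in the IAO basis, at B3LYP-D3(BJ)/def2-SVP on the data set's geometries. At the saddle point the calculation gives lengths of 1.26 Å for C4-H7 and 2.15 Å for C4-C5 and 1.47 Å for C7-H7 and 1.87 Å for C1-C5 at the transition state. These lengths go with a C4-H7 bond order of 0.57 and a C4-C5 bond order of 0.30. For the two bonds at C4, C4-C5 and C4-H7 are about equally far along at the transition state. For the two remaining breaking bonds, the bond order of C7-H7 at the transition state, 0.33, is smaller than that of C1-C5, 0.57. On how far each of these has come: C7-H7 has made 65% of its change in bond order at the transition state, and C1-C5 has made 43% of its change in bond order. The two bonds that gain order show a C5-O9 bond order of 2.22 and a C1-C7 bond order of 1.32. The calculation places the transferred hydrogen as H7 with a charge of 0.11 e, between C4 with a charge of 0.32 e and C7 with a charge of -0.15 e. Over the whole set, on average the four forming and breaking bonds stand at 59% of their change in bond order.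

The energies need their convention: unless something else is named, an energy here is an electronic energy at B3LYP-D3/TZVP in the gas phase, and a barrier is counted from the reactant as the data set optimised it on its own. The energies are the RGD1 data set's own, at B3LYP-D3/TZVP; the set assigned the saddle point to this reaction with a trained classifier and reports no path followed from it at a DFT level; bond orders and charges are ours, at B3LYP-D3(BJ)/def2-SVP on the data set's geometries. For the height of the saddle point the calculation gives a barrier of 76.3 kcal/mol in electronic energy at B3LYP-D3/TZVP in the gas phase (above the reactant as the data set optimised it on its own). For the balance of the two sides it gives a reaction energy of 33.5 kcal/mol in electronic energy at B3LYP-D3/TZVP in the gas phase (between the molecules of the two sides, each as the data set optimised it on its own). For the back reaction, in which the three fragments recombine, it gives a reverse barrier of 42.8 kcal/mol in electronic energy at B3LYP-D3/TZVP in the gas phase (above the separate products, each as the data set optimised it on its own).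

The guesses can now be taken one by one. On the energy, the blind forecast of 66.0 kcal/mol for the barrier in electronic energy at B3LYP-D3/TZVP in the gas phase (above the reactant as the data set optimised it on its own) came out 10.3 kcal/mol too low. On the bond to the migrating hydrogen, the blind forecast of 1.45 Å for C4-H7 at the transition state came out 0.19 Å too long. On the bond between the two carbonyl carbons, the forecast of 2.05 Å for C4-C5 came out 0.10 Å too short, which counts as a hit. On the character of the saddle point, the blind forecast that the transition state would be central holds: the saddle point is central.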